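Look first at the two molecules as drawn. In `CO/[CH:6]=[CH:9]/[CH2:2][B:1](OC)OC` a methoxy group sits on C6, one end of the carbon-carbon double bond, and the other end, C9, carries the methylene carbon C2. C2 is bonded to B1, and B1 bears two methoxy groups. In `FC[CH:7]=[O:8]` the aldehyde carbon C7 carries a fluoromethyl group and is double-bonded to O8.

Which bonds must change? C6-C7 forms between the two molecules, B1-O8 forms as well, and C2-B1 breaks. C9-C2 rises to a double bond, C6-C9 drops to a single bond and O8-C7 drops to a single bond. On path 1 the whole change is written `CO/[CH:6]=[CH:9]/[CH2:2][B:1](OC)OC.FC[CH:7]=[O:8]>>CO[C@@H:6]([CH:9]=[CH2:2])[C@H:7](CF)[O:8][B:1](OC)OC`.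

What then tells the four paths apart? All four make and break these same bonds, and on all four the reacting atoms form a ring of six atoms at the transition state. The paths differ in the shape of that ring and in the relative configuration at C6 and C7. Paths 1 and 2 go through a chair, paths 3 and 4 through a boat. The products are `C=C[C@H](OC)[C@H](CF)OB(OC)OC` on path 1, `C=C[C@H](OC)[C@@H](CF)OB(OC)OC` on path 2, `C=C[C@@H](OC)[C@@H](CF)OB(OC)OC` on path 3 and `C=C[C@@H](OC)[C@H](CF)OB(OC)OC` on path 4. The first and third of these are mirror images, as are the second and fourth, but the hand drawn is arbitrary: each path gives both enantiomers of its product.

What would the structures alone lead one to expect? The forecaster reasoned that a chair with the fluoromethyl group pseudo-equatorial would be the natural geometry. It judged, mistakenly, that path 1 would offer that chair; from this E alkene, a chair gives that path's product only with the group pseudo-axial. On the same mistaken reading, path 2 should keep a chair but should place the fluoromethyl group pseudo-axial, at a cost; its drawn product in fact requires the group to be pseudo-equatorial. The boats should suffer eclipsing across the ring. The forecaster judged that both boats would lie above both chairs. It reasoned that path 4 would be the better boat, mistakenly taking its fluoromethyl group to be pseudo-equatorial where the drawn product makes it pseudo-axial. By the same mistake, the forecaster expected that path 3 would combine a boat with a pseudo-axial group, though the drawn product makes that group pseudo-equatorial. The forecaster expected that the barrier of path 1 would be the lowest, then path 2, then path 4 and then path 3.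

Now the energies. Barriers are counted from the separated molecules; unless something else is named they are given in electronic energy, in the gas phase, at ωB97M-V/def2-TZVP//B3LYP-D3(BJ)/def2-SVP. The blind forecast that the barriers would rise in the order path 1, path 2, path 4 and path 3 does not hold: in rising order of the barrier in electronic energy above the separated molecules at ωB97M-V/def2-TZVP//B3LYP-D3(BJ)/def2-SVP in the gas phase: path 2, 6.8 kcal/mol; path 1, 8.7 kcal/mol; path 3, 12.6 kcal/mol; path 4, 14.1 kcal/mol.

How do the two chairs compare? The barrier in electronic energy above the separated molecules at ωB97M-V/def2-TZVP//B3LYP-D3(BJ)/def2-SVP in the gas phase of path 2 lies 1.9 kcal/mol below that of path 1. For this pair, path 2 is favoured over path 1, of the paths computed. And the boats, set against the chair of path 2? The barrier in electronic energy above the separated molecules at ωB97M-V/def2-TZVP//B3LYP-D3(BJ)/def2-SVP in the gas phase of path 3 lies 5.8 kcal/mol above that of path 2. The barrier in electronic energy above the separated molecules at ωB97M-V/def2-TZVP//B3LYP-D3(BJ)/def2-SVP in the gas phase of path 4 lies 7.3 kcal/mol above that of path 2.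

What do the reacting atoms look like at each saddle point? The optimised chair of path 1 has 2.14 Å for C6-C7 and 1.53 Å for B1-O8 and 1.77 Å for C2-B1 at the transition state of path 1. The chair of path 2 shows 2.26 Å for C6-C7 and 1.56 Å for B1-O8 and 1.74 Å for C2-B1 at the transition state of path 2. The boat of path 3 comes to 2.29 Å for C6-C7 and 1.50 Å for B1-O8 and 1.82 Å for C2-B1 at the transition state of path 3. The boat of path 4 has 2.22 Å for C6-C7 and 1.55 Å for B1-O8 and 1.79 Å for C2-B1 at the transition state of path 4.

For what comes next, bond orders are Wiberg bond orders in the IAO basis and charges are IAO charges, at B3LYP-D3(BJ)/def2-SVP. Where do the saddle points stand on their paths? The transition state is central in all four paths. And how do the bonds compare within each one? B1-O8 is further along than C6-C7 at the transition state of path 1, and at the transition state of path 1, B1-O8 is further along than C2-B1. Likewise, at the transition state of path 2, B1-O8 is further along than C6-C7, and B1-O8 is further along than C2-B1 at the transition state of path 2. Of the boats, B1-O8 is further along than C6-C7 at the transition state of path 3, and at the transition state of path 3, B1-O8 is further along than C2-B1. Then, B1-O8 is further along than C6-C7 at the transition state of path 4, and B1-O8 is further along than C2-B1 at the transition state of path 4.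

On the product side, in rising order of the reaction energy in electronic energy between the separate, relaxed molecules of the two sides at ωB97M-V/def2-TZVP//B3LYP-D3(BJ)/def2-SVP in the gas phase: path 2, -45.1 kcal/mol, and path 4, -45.1 kcal/mol, about the same; path 1, -43.4 kcal/mol, and path 3, -43.4 kcal/mol, about the same.

And the C2-B1 distance at the transition state: does it go along with the barrier?

Among the four paths, in every pair that differs in both, the lower barrier in electronic energy above the separated molecules at ωB97M-V/def2-TZVP//B3LYP-D3(BJ)/def2-SVP in the gas phase goes with the shorter C2-B1 distance at the transition state; in three further pairs the barrier differs though that distance does not.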